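Start with the groups in the reaction as drawn, `COC(=O)C[NH2+:6][BH3-:5].C/[CH:1]=[N:3]/C>>COC(=O)C[NH:6][BH2:5].C[CH2:1][NH:3]C`. In the amine borane `[BH3-:5][NH2+:6]CC(=O)OC`, N6 carries four things: the boron B5, the hydrogen H6, another hydrogen with no label, and a methylene carbon. That methylene carbon leads on to an ester group, a carbonyl carbon with a methoxy oxygen on it, so the ester stands one carbon away from N6. B5 carries three hydrogens, and H5 is one of them. As drawn, N6 has a formal plus charge and B5 a formal minus charge. In the imine `C/[CH:1]=[N:3]/C`, C1 and N3 are joined by a double bond. C1 carries a methyl group and one hydrogen, and N3 carries a methyl group. This molecule has no ring and no carbonyl, and its two reacting atoms bear only those small groups.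

The step drawn here, read from left to right, is a transfer of two hydrogens from an amine borane to an imine.

Now follow the atoms. H6 sits on N6 on the left and on N3 on the right: H6-N6 breaks and H6-N3 forms. H5 sits on B5 on the left and on C1 on the right: B5-H5 breaks and H5-C1 forms. Two bonds form and two break, all in the same step, and each hydrogen crosses from one molecule to the other. The hydrogen from nitrogen ends on nitrogen, and the hydrogen from boron ends on carbon. C1-N3 drops to a single bond.

The two products read straight off the drawing. In `C[CH2:1][NH:3]C`, C1 carries its methyl group, its own hydrogen, the former H5 and N3, while N3 carries its methyl group, the former H6 and C1. In `[BH2:5][NH:6]CC(=O)OC`, N6 has its unnamed hydrogen, its methylene carbon and B5, and B5 has its two remaining hydrogens. The formal charges of the left side are gone from this drawing. B5 and N6 stay joined, drawn with a single line on both sides. The ester group stands in `[BH2:5][NH:6]CC(=O)OC` just as it stood in `[BH3-:5][NH2+:6]CC(=O)OC`, with the methylene carbon still between it and N6.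

At B3LYP-D3(BJ)/def2-SVP in the gas phase: electronic energies, counted from the complex of the two partners; a bond's progress is the share made of its change in Wiberg bond order between the path's two ends. This step's barrier is 22.1 kcal/mol and its reaction energy -16.2 kcal/mol. The saddle point has H6-N3 at 1.28 Å (bond order 0.45), H5-C1 at 1.62 Å (bond order 0.27), H6-N6 at 1.28 Å (bond order 0.45) and B5-H5 at 1.33 Å (bond order 0.66). 37%: so far, on the mean, the four forming and breaking bonds have come at the saddle point; over 82 steps of the class, computed alike, the median is 38%, and the middle eight tenths run from 35% to 40%: this step lies inside that span. Cut in two at their median reaction energy, -20.6 kcal/mol, these steps stand so: the more downhill half has its saddle points at a median of 38%, the other half at 38%: within a point of each other: in this class the two halves do not part; this step is of the less downhill half. Beside two other classes computed alike, from the most downhill on, each with its median reaction energy and the median of how far the bonds have come at its saddle points: 127 steps of the kind a 1,2-shift of hydrogen in a singlet carbene: -55.2 kcal/mol, 48%; this step's own class, 82 steps: -20.6 kcal/mol, 38%; 155 steps of the kind a 1,3-borotropic shift of an allylboron compound: +4.5 kcal/mol, 54%. In this step's class the bonds have come within 3 points of the class's median in eight of ten or more of the steps: so much to allow for on a next step of the class.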